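Notes for later, reading off the drawing: `C[C:9](C)=[N+:7]=[N-:5].CCS(=O)(=O)[C:1]#[N:3]>>CCS(=O)(=O)[C:1]1=[N:3][N:5]=[N:7][C:9]1(C)C`. Two methyl groups sit on C9, next to N7, and an ethylsulfonyl group sits on C1, attached through its sulfur. The step drawn here, read from left to right, is a 1,3-dipolar cycloaddition of a diazo compound to a cyano group.

On the left, `C[C:9](C)=[N+:7]=[N-:5]` is the diazo compound: a chain of C9, N7 and N5 joined by double bonds, with a formal plus charge on N7 and a formal minus charge on N5. C9 carries no hydrogen. Its reaction partner, `CCS(=O)(=O)[C:1]#[N:3]`, is a sulfonyl cyanide: C1 is triply bonded to N3 and singly bonded to the sulfur, which also holds two oxygens and an ethyl group. On the right, `CCS(=O)(=O)[C:1]1=[N:3][N:5]=[N:7][C:9]1(C)C` is one neutral molecule with a ring of five atoms. Two bonds form: C9-C1 joins the substituted carbon of the diazo compound to the cyano carbon, and N5-N3 joins the terminal nitrogen of the diazo compound to the cyano nitrogen. No link between two atoms is gone. C9-N7 drops to a single bond, and C1-N3 drops to a double bond. N7 and N5 carry no formal charge in the product. In the ring, C9 has four single bonds, and C1 has the sulfur as its one substituent outside the ring.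

By reaction energy is meant the difference between the separate, relaxed molecules of the two sides; the geometries come from B3LYP-D3(BJ)/def2-SVP and stay the same at both levels; the energies are electronic, in the gas phase. This step's reaction energy is -28.9 kcal/mol at B3LYP-D3(BJ)/def2-SVP and -30.1 kcal/mol at ωB97M-V/def2-TZVP, a shift of -1.2 kcal/mol. In this class, with 64 steps counted, shifts run from -4.2 kcal/mol to -0.3 kcal/mol in eight cases of ten, with a median of -2.8 kcal/mol; not among those counted, this step lies inside that span. As to a further step of the class, the reaction energy at ωB97M-V/def2-TZVP is estimated as the one at B3LYP-D3(BJ)/def2-SVP less 2.8 kcal/mol; 2.5 kcal/mol is the margin, that span's farthest reach from its median; that margin is on the change of level alone; a margin of more than half the median (2.5 kcal/mol on 2.8 kcal/mol) leaves the sign of the shift settled in eight cases of ten and its size open between -4.2 kcal/mol and -0.3 kcal/mol: what carries over is which way, not how far. This step by the rule: -28.9 kcal/mol less 2.8 kcal/mol comes to -31.7 kcal/mol; the calculation at ωB97M-V/def2-TZVP has -30.1 kcal/mol; the difference, 1.6 kcal/mol, is inside the margin; the rule aside, only 1.2 kcal/mol separates the value at B3LYP-D3(BJ)/def2-SVP from the value at ωB97M-V/def2-TZVP: the estimate lies further off than that.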